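`[CH2:7]=[CH:8][CH:5]=[CH2:2].FC[CH:6]=[O:4]`

Six atoms make up the ring in which the bonds change: C2, C5, C8 and C7 of a diene chain, with C6 and O4 of an aldehyde group. The parent reaction is `[CH2:7]=[CH:8][CH:5]=[CH2:2].FC[CH:6]=[O:4]>>FC[C@@H:6]1[CH2:7][CH:8]=[CH:5][CH2:2][O:4]1`, in which the diene `[CH2:7]=[CH:8][CH:5]=[CH2:2]` meets the aldehyde `[O:4]=[CH:6]CF` and gives `FC[C@@H:6]1[CH2:7][CH:8]=[CH:5][CH2:2][O:4]1`. C7-C6 and C2-O4 form in the same step. C6-O4 drops to a single bond, as do C7-C8 and C5-C2, while C8-C5 rises to a double bond. The other member of the pair carries one change, in the diene `[CH2:7]=[CH:8]/[CH:5]=[CH:2]/O[Si](C)(C)C`: a trimethylsiloxy group stands on C2 in place of the hydrogen of the hydrogen member. C2 is an atom of the ring, and the new bond C2-O4 ends on it. The aldehyde stays as it was. Three questions open up. What does the group do to the barrier? How far has each new bond come at the transition state? Where does each step end?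

As a convention for all energies here, unless something else is named, barriers are counted from the separated molecules and given in electronic energy, in the gas phase, at ωB97M-V/def2-TZVP//B3LYP-D3(BJ)/def2-SVP. The members are compared by their exo transition states, and the endo ones are left out. For the barrier itself, going from the hydrogen member to the trimethylsiloxy member lowers the barrier in electronic energy above the separated molecules at ωB97M-V/def2-TZVP//B3LYP-D3(BJ)/def2-SVP in the gas phase by 9.0 kcal/mol, from 24.0 kcal/mol to 15.0 kcal/mol. Bond changes come next, and the bond orders are of Wiberg's kind, in the IAO basis, at B3LYP-D3(BJ)/def2-SVP. The group stands on C2. The bond to ask about is C2-O4. The share of its change in bond order that C2-O4 has made at the transition state of the trimethylsiloxy member, 21%, is smaller than that at the transition state of the hydrogen member, 34%. At the other end of the diene lies C7-C6, and the share of its change in bond order that C7-C6 has made at the transition state of the hydrogen member, 46%, and that at the transition state of the trimethylsiloxy member, 48%, are about the same. Inside the trimethylsiloxy member, at the transition state of the trimethylsiloxy member, C2-O4 is less advanced than C7-C6. For the two forming bonds as a pair, the two forming bonds have made 40% of their change in bond order on average at the transition state of the hydrogen member, and the two forming bonds have made 35% of their change in bond order on average at the transition state of the trimethylsiloxy member. How evenly do the two bonds change? The synchronicity at the transition state of the hydrogen member, 0.86, is larger than that at the transition state of the trimethylsiloxy member, 0.61. Along the path, the transition state of the hydrogen member is central, and the transition state of the trimethylsiloxy member is early. Each step ends in its product, and the reaction energy in electronic energy between the separate, relaxed molecules of the two sides at ωB97M-V/def2-TZVP//B3LYP-D3(BJ)/def2-SVP in the gas phase for the trimethylsiloxy member, -35.4 kcal/mol, is lower than that for the hydrogen member, -29.8 kcal/mol. Does the progress of C2-O4 at the transition state go along with the barrier in this pair? In this pair the lower barrier in electronic energy above the separated molecules at ωB97M-V/def2-TZVP//B3LYP-D3(BJ)/def2-SVP in the gas phase goes with the smaller share of its change in bond order that C2-O4 has made at the transition state.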